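The ring in which the bonds change holds five reacting atoms at the saddle point, and the reaction as drawn shows where they come from: `CC(=O)[C:9]#[N+:7][O-:5].C[C:3]#[CH:1]>>CC(=O)[c:9]1[n:7][o:5][c:3](C)[cH:1]1`. As drawn, from left to right, this step is a 1,3-dipolar cycloaddition of a nitrile oxide to an alkyne.

Three of the five atoms belong to `CC(=O)[C:9]#[N+:7][O-:5]`, acetyl nitrile oxide, and they form a chain of carbon, nitrogen and oxygen. C9 is triple-bonded to N7, and N7 is singly bonded to O5. N7 carries a formal plus charge and O5 a formal minus charge. C9 has one further neighbour, the carbonyl carbon of the acetyl group. The other two atoms belong to `[CH:1]#[C:3]C`, which is propyne. C1 and C3 are joined by the triple bond. C1 is the terminal carbon and carries a hydrogen, and C3 bears the methyl group.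

Two bonds form in this step. C9-C1 joins the carbon end of the chain to the terminal alkyne carbon. O5-C3 joins the oxygen end of the chain to the alkyne carbon with the methyl group. No bond breaks as drawn. C9-N7 is a triple bond in the nitrile oxide and a ring bond in the product, and C1-C3 is likewise a triple bond in propyne and a ring bond in the product. N7 and O5 stay bonded to each other. The bonds inside the acetyl and methyl groups are the same on both sides of the arrow.

The product, `CC(=O)[c:9]1[cH:1][c:3](C)[o:5][n:7]1`, is an isoxazole, and its ring is new. C9 bears the acetyl group, C1 its hydrogen and C3 the methyl group, and the formal charges of the nitrile oxide are gone.

Counted from the separated molecules; in this class two molecules meet at the saddle point; all at B3LYP-D3(BJ)/def2-SVP, geometries and harmonic frequencies too, as ideal gases at 298.15 K and 1 atm each. The Gibbs free energy of activation is the electronic barrier plus the changes in zero-point energy and thermal enthalpy, plus the entropy term, which is minus the temperature times the change in entropy. The barrier goes from 5.2 kcal/mol in electronic energy to 16.7 kcal/mol in free energy: by +11.5 kcal/mol. The entropy term alone comes to +11.3 kcal/mol: at the saddle point two molecules move as one unit, and free motion has turned into vibration. Four in five of 118 counted reactions of the class show a correction from +11.8 kcal/mol to +15.2 kcal/mol, median +13.4 kcal/mol; here it lies under that range. What to try on a further reaction of the class: add 13.4 kcal/mol, allow a margin of 1.8 kcal/mol; at least four cases in five stayed inside that. Here: 18.6 kcal/mol by the sum, 16.7 kcal/mol by the calculation: 1.9 kcal/mol apart, outside the margin.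

How often such an estimate holds was counted on some computed cases of the class; for further cases it may hold less often.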